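For the step `O=[C:5]=[CH:1]Cl.C[CH:9]=[O:4]>>C[C@H:9]1[C@H:1](Cl)[C:5](=O)[O:4]1`, how far along its path does the saddle point lie, and where does that place the step among its like?

C1-C9 and C5-O4 are the two bonds that have to be made. C1-C5 drops to a single bond, and C9-O4 drops to a single bond. No bond is lost outright: the two atoms of each of these pairs stay joined in the product.

As drawn, from left to right, this step is a [2+2] cycloaddition of a ketene with a carbonyl compound to a beta-lactone.

The ketene is chloroketene, `O=C=CCl`, and the carbonyl compound is acetaldehyde, `CC=O`. In `O=[C:5]=[CH:1]Cl` a chain of three heavy atoms runs from an unlabelled oxygen through C5 to C1. C5 is bonded to just these two neighbours, with a double bond to each. C1 bears a chlorine atom and a hydrogen atom. In `C[CH:9]=[O:4]`, C9 bears a methyl group and a hydrogen atom and has a double bond to O4, and O4 has no other neighbour.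

The product `C[C@@H:9]1[O:4][C:5](=O)[C@H:1]1Cl` has a four-membered ring of three carbons and one oxygen. Going round that ring, the atoms are C9, C1, C5 and O4, and O4 is bonded back to C9. Each reactant gives two of the ring atoms: C1 and C5 come from the ketene, C9 and O4 from the aldehyde. One new link between the reactants joins carbon to carbon, and the other joins carbon to oxygen.

At the reacting atoms the groups stay where they were. C1 keeps its chlorine atom and its hydrogen atom, and C9 keeps its methyl group and its hydrogen atom, so the chlorine-bearing carbon and the methyl-bearing carbon are neighbours in the ring. C5 keeps its double bond to the unlabelled oxygen, which now stands outside the ring as the lactone carbonyl. The chlorine atom therefore stands next to the carbonyl carbon C5, and the methyl group stands next to the ring oxygen O4. C1 and C9 are the two stereocentres of the product, each with its configuration drawn, and neither reactant has a stereocentre.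

A bond's progress is the share made of its change in Wiberg bond order from end to end of the path; the energies, electronic, in the gas phase, at B3LYP-D3(BJ)/def2-SVP, count from the complex of the two partners.

19.9 kcal/mol is the barrier, -29.7 kcal/mol the reaction energy.

At the saddle point C1-C9 measures 2.44 Å (bond order 0.26) and C5-O4 measures 1.67 Å (bond order 0.54).

38%: so far, on the mean, the two forming bonds have come at the saddle point; over 342 steps of the class, computed alike, the median is 34%, and the middle eight tenths run from 29% to 41%: this step lies inside that span.

Cut in two at their median reaction energy, -30.7 kcal/mol, these steps part so: the more downhill half has its saddle points at a median of 32%, the other half at 36%: 4 points apart, the more downhill half the less far along, but step by step the tie is weak (a correlation of +0.33 between reaction energy and progress; under +0.50): in this class the two halves do not part clearly; this step is of the less downhill half.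

Its class beside two others computed alike, in the order of their median reaction energies; each gives that median and the median of how far the bonds have come at the saddle points: a 1,3-dipolar cycloaddition of a nitrile oxide to an alkene, 1,461 steps: -34.6 kcal/mol, 26%; this step's class, 342 steps: -30.7 kcal/mol, 34%; a [2+2] cycloreversion of a beta-lactone to a ketene and a carbonyl compound, 143 steps: +25.4 kcal/mol, 62%.

Eight of ten or more of the steps of this step's class keep within 7 points of its median; allow for as much on a next step of the class. At the more reliable ωB97M-V/def2-TZVP the median reaction energy for the 1,3-dipolar cycloaddition of a nitrile oxide to an alkene would be about -45 kcal/mol in place of -34.6 kcal/mol.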